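`C[CH:3]=[C:5]=O.BrC=[C:8]=[O:4]`

I start with what the drawing gives me. One molecule has a methyl group on C3, and C3 is double-bonded to C5, which in turn has a double bond to an oxygen. In the other molecule a bromine sits on the carbon next to C8, and C8 is double-bonded to O4. The step as drawn is `C[CH:3]=[C:5]=O.BrC=[C:8]=[O:4]>>C[C@H:3]1[C:5](=O)[O:4]/[C:8]1=C\Br`.

The step drawn here, read from left to right, is a [2+2] cycloaddition of two ketenes to a 4-alkylidene beta-lactone (the diketene type).

Reading the right side of the arrow, the two molecules have become one, built around a four-membered ring. Going round that ring one passes C3, C5, O4 and C8. The methyl group stays on C3. C5 keeps its double bond to the outer oxygen, and C8 keeps its double bond to the carbon that carries the bromine, which now lies outside the ring. Two bonds form, C3-C8 and C5-O4. C3-C5 drops to a single bond, and C8-O4 drops to a single bond as well.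

The forecaster reasoned that the terminal carbon of a ketene would be the nucleophilic end and the central carbon the electrophilic end. It reasoned that the methyl group on C3 would make that molecule the better nucleophile. It expected the bromine to make C8 the more electrophilic site. From the structures one would then expect C3 to attack C8 first, with charge building on O4. The forecaster argued that O4 should swing in to C5 only once the carbon-carbon bond was well along. The forecaster concluded that C3-C8 should change ahead of C5-O4. The forecaster expected a path in two stages because the two bonds would form so unequally. It pictured the carbon-carbon bond forming in the first stage and the carbon-oxygen bond closing in the second. It judged that the transition state should be central. It reasoned that the match between the methyl-bearing end and the centre of the bromine-bearing ketene should lower the barrier.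

Now to the calculation. Barriers are counted from the complex of the two partners; unless something else is named they are given in electronic energy, in the gas phase, at B3LYP-D3(BJ)/def2-SVP. Bond orders are Wiberg bond orders in the IAO basis and charges are IAO charges.

Two things are worth following at each point on the path: the distance between C3 and C8, and the distance between C5 and O4, each with its bond order. Here is where those atoms stand near the start of the stretch. At 1% of the stretch of the path in which the bonds change the electronic energy at B3LYP-D3(BJ)/def2-SVP in the gas phase is 5.1 kcal/mol above the complex of the two partners, with C3-C8 at 2.47 Å (bond order 0.10), C5-O4 at 2.88 Å (0.02).

Where does the transition state lie? The transition state comes at 44% of the stretch of the path in which the bonds change. Now look at the same two pairs of atoms at that point. At 44% of the stretch of the path in which the bonds change the electronic energy at B3LYP-D3(BJ)/def2-SVP in the gas phase is 15.6 kcal/mol above the complex of the two partners, with C3-C8 at 1.68 Å (bond order 0.68), C5-O4 at 2.44 Å (0.13).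

How high is the climb to that point? It comes out as a barrier in electronic energy above the complex of the two partners at B3LYP-D3(BJ)/def2-SVP in the gas phase that comes to 15.6 kcal/mol. Beside it stands a barrier in electronic energy above the complex of the two partners at ωB97M-V/def2-TZVP//B3LYP-D3(BJ)/def2-SVP in the gas phase that comes to 14.9 kcal/mol. The blind forecast of 21.0 kcal/mol for the barrier in electronic energy above the complex of the two partners at B3LYP-D3(BJ)/def2-SVP in the gas phase came out 5.4 kcal/mol too high. On where that point sits, the blind forecast that the transition state would be central holds: judged by how far the bond changes have come, the transition state is central.

Do the two new bonds change together or one after the other? C3-C8 is half changed at 34% of the stretch of the path in which the bonds change. C5-O4 is half changed at 71% of that stretch. The blind forecast that C3-C8 would change before C5-O4 along the path holds: along the path C3-C8 changes before C5-O4. As for the shape of the path, the forecast that the path would run in two stages does not hold: the path has a single stage.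

The last thing to look at is the same pair of bonds on the far side of the barrier. At 97% of the stretch of the path in which the bonds change the electronic energy at B3LYP-D3(BJ)/def2-SVP in the gas phase is 14.5 kcal/mol below the complex of the two partners, with C3-C8 at 1.51 Å (bond order 0.95), C5-O4 at 1.46 Å (0.88). At 97% of that stretch the path is not yet at its end: the energy there lies 15.7 kcal/mol above the minimum at the product end of the path. The full path comes with a reaction energy in electronic energy between the minima at the two ends of the path at B3LYP-D3(BJ)/def2-SVP in the gas phase that comes to -30.2 kcal/mol.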